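On seeing the two structures, the forecaster thought of a ring closure in which a three-atom unit adds across a triple bond. The reaction is `C[N-:1][N+:9]#[C:5]C(F)(F)F.CCO[C:6]#[CH:4]>>CCO[c:6]1[c:5](C(F)(F)F)[n:9][n:1](C)[cH:4]1`. To fix the names, partner A is `C[N-:1][N+:9]#[C:5]C(F)(F)F`, which bears N1, C5 and N9, and partner B is `[CH:4]#[C:6]OCC`, which bears C4 and C6. In partner A the methyl group sits on N1 and the trifluoromethyl group on C5, with N9 between the two. In partner B the ethoxy group sits on C6, and C4 carries only a hydrogen. The bonds C5-C6 and N1-C4 form, and the product `CCOc1cn(C)nc1C(F)(F)F` holds a ring of five atoms as drawn.

The forecaster reasoned that the closed ring would be a very stable one, so that the step should release much energy. From this it expected a transition state that would come early on the path. The forecaster argued that the trifluoromethyl group would make C5 the electrophilic end of its molecule. It thought that the ethoxy group would push density mainly onto the hydrogen-bearing C4. The forecaster concluded that the pairing asked about would join C5 to the poorer of the two nucleophilic carbons, so that the best contact would go unused. The barrier should therefore lie somewhat above that of a well-matched pair, in the forecaster's view. The forecaster judged that it should still stay moderate, since the three-atom unit with its small alkyl group was thought to be reactive. For the geometry, the forecaster assumed that neither new bond would have a clearly stronger orbital interaction. It expected C5-C6 to be the somewhat shorter contact at the saddle point, and it expected N1-C4 to be only a little longer.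

Now to the computed path. As to its shape, the path has a single stage, and the reacting atoms form a ring of five atoms at the transition state. The geometry comes before any energy. The optimised saddle point has C5-C6 at 2.24 Å at the transition state. The forecast of 2.20 Å for C5-C6 is 0.04 Å shorter than the calculated value and counts as a hit. For reference, the finished ring shows C5-C6 at 1.42 Å at the product end of the path. The other new contact appears with N1-C4 at 2.59 Å at the transition state. On this second distance, the forecast of 2.35 Å for N1-C4 is 0.24 Å shorter than the calculated value. At the end of the path the calculation finds N1-C4 at 1.37 Å at the product end of the path.

How far have the bonds come at this point? A convention is needed here: bond orders are Wiberg bond orders in the IAO basis and charges are IAO charges, at B3LYP-D3(BJ)/def2-SVP. In these terms C5-C6 has covered 18% of the way to its product bond order at the transition state, and N1-C4 has covered 13% of the way to its product bond order. For the pair, the two forming bonds have made 16% of their change in bond order on average. Where the saddle point lies on the path is thereby addressed: the blind forecast that the transition state would be early holds: the saddle point is early.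

The orbitals of the separate molecules can be set side by side: the gap from the HOMO of partner B to the LUMO of partner A at B3LYP-D3(BJ)/def2-SVP, 5.1 eV, is smaller than the gap from the HOMO of partner A to the LUMO of partner B at B3LYP-D3(BJ)/def2-SVP, 8.3 eV. The charge that passes between the molecules is also available: partner A has given up 0.03 e of charge at the transition state.

The energies remain. For these, the level is B3LYP-D3(BJ)/def2-TZVP//B3LYP-D3(BJ)/def2-SVP in the gas phase and the energies are given in electronic energy, unless something else is named; a barrier is counted from the complex of the two partners. The two ends of the path are separated by a -104.0 kcal/mol reaction energy in electronic energy between the minima at the two ends of the path at B3LYP-D3(BJ)/def2-TZVP//B3LYP-D3(BJ)/def2-SVP in the gas phase. What it costs to bring the two molecules into the shape of the saddle point can be split into parts: the 9.9 kcal/mol of electronic energy to distort partner A, the 5.6 kcal/mol of electronic energy to distort partner B and the electronic interaction energy of -10.5 kcal/mol between them add up to the barrier of 5.0 kcal/mol in electronic energy above the separated molecules at B3LYP-D3(BJ)/def2-SVP in the gas phase. A change of functional gives a barrier in electronic energy above the complex of the two partners at M06-2X/def2-TZVP//B3LYP-D3(BJ)/def2-SVP in the gas phase that comes to 15.3 kcal/mol. The climb from the complex itself is described by a barrier in electronic energy above the complex of the two partners at B3LYP-D3(BJ)/def2-TZVP//B3LYP-D3(BJ)/def2-SVP in the gas phase that comes to 12.6 kcal/mol. The blind forecast of 11.0 kcal/mol for the barrier in electronic energy above the complex of the two partners at B3LYP-D3(BJ)/def2-TZVP//B3LYP-D3(BJ)/def2-SVP in the gas phase lies 1.6 kcal/mol under the calculated value and counts as a hit.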